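Let us put on the board what the forecaster could see, and what it could not. It had the two drawn structures, the list of bonds that change, the level and the medium. It had none of the computed numbers. The reactant is `[H]/N=[C:4](\[C:1](C)=[N:2]/[H])[CH:7](C)C`, an open chain with two imine groups on neighbouring carbons, C1 and C4. C1 carries a methyl group and is doubly bonded to N2. C4 carries the isopropyl carbon C7 and its own imine nitrogen. The product is `[H]/N=[C:4]1\[NH:2][C@@:1]1(C)[CH:7](C)C`, a ring of three atoms, C1, N2 and C4, with the second imine group outside the ring on C4. Setting the two drawings side by side, C7-C1 forms, C4-N2 forms, and C7-C4 breaks. C1-N2 drops to a single bond. The four reacting atoms make a ring of four at the saddle point.

From these drawings the forecaster reasoned toward its barrier. It reasoned that the reactant, with its two conjugated imine groups, should be a comfortable arrangement. The forecaster judged that the small ring of the product would be the less stable side. It thought that the isopropyl carbon could bridge two carbons reasonably well, but that the nitrogen would have to attack C4 at the same moment from an awkward geometry. For these reasons the forecaster expected a difficult step. The forecaster inferred that a product lying above the reactant should give a late transition state. It pictured the ring as essentially closed there, so that C4-N2 should be only somewhat stretched beyond a single bond. The forecaster assumed that C7 would sit in a roughly symmetric bridge between C1 and C4, and it guessed its C7-C1 distance from that.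

Now we turn to the geometry of the saddle point. The calculation gives lengths of 1.95 Å for C7-C1 and 2.42 Å for C4-N2 and 2.32 Å for C7-C4 at the transition state. The bridge is thus less symmetric than the forecaster assumed, with C7 nearer to C1 than to C4. To ask how far each bond has changed we need a convention: the charges are IAO charges and the bond orders are of Wiberg's kind, in the IAO basis, at B3LYP-D3(BJ)/def2-SVP on the data set's geometries. On the breaking bond and the migrating carbon's new bond: C7-C4 has made 74% of its change in bond order at the transition state, and C7-C1 has made 48% of its change in bond order. On the ring closure: C4-N2 has made 21% of its change in bond order. Over all three, on average the three forming and breaking bonds stand at 48% of their change in bond order. The calculation also gives C1-N2 with a bond order of 1.41.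

Next we ask how high this saddle point stands. A word on conventions: unless something else is named, an energy here is an electronic energy at B3LYP-D3/TZVP in the gas phase, and a barrier is counted from the reactant as the data set optimised it on its own. The RGD1 data set reports no path followed from this saddle point at a DFT level; it assigned the saddle point to this reaction with a trained classifier; the energies, at B3LYP-D3/TZVP, are the set's own, and the bond orders and charges are ours, at B3LYP-D3(BJ)/def2-SVP on the set's geometries. For the forward step the calculation gives a barrier of 80.8 kcal/mol in electronic energy at B3LYP-D3/TZVP in the gas phase (above the reactant as the data set optimised it on its own). Between the two sides it gives a reaction energy of 22.6 kcal/mol in electronic energy at B3LYP-D3/TZVP in the gas phase (between the molecules of the two sides, each as the data set optimised it on its own). For the way back it gives a reverse barrier of 58.3 kcal/mol in electronic energy at B3LYP-D3/TZVP in the gas phase (above the product as the data set optimised it on its own).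

We go through the items one by one. On the height: the blind forecast of 65.0 kcal/mol for the barrier in electronic energy at B3LYP-D3/TZVP in the gas phase (above the reactant as the data set optimised it on its own) came out 15.8 kcal/mol too low. On the position of the saddle point: the blind forecast that the transition state would be late does not hold: the transition state is central. On the bond from the isopropyl carbon to C1: the blind forecast of 2.00 Å for C7-C1 at the transition state came out 0.05 Å too long, which counts as a hit. On the ring-closing bond: the forecast of 1.60 Å for C4-N2 came out 0.82 Å too short.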